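`C[CH2:1][C:8]#[C:2][C:5]#[N:7]`

Start with the molecule as drawn, `CCC#[C:2][C:5]#[N:7]`. An ethyl group sits on one end of a carbon-carbon triple bond, and the cyano group sits directly on the other end, at C2. The cyano carbon is C5 and its nitrogen is N7. The methylene carbon of the ethyl group, C1 in the labelling of `C[CH2:1][C:8]#[C:2][C:5]#[N:7]`, carries the hydrogen H1 and is joined to the alkyne carbon C8. From C8 through C2 and C5 to N7 every atom is part of a triple bond.

Two rearrangements start from this one compound. Path 2 is `CCC#[C:2][C:5]#[N:7]>>CCC#[C:2][N+:7]#[C-:5]`. Here C2-N7 forms and C2-C5 breaks, and the cyano group ends up attached through nitrogen, giving `[C-:5]#[N+:7][C:2]#CCC`. The reacting atoms C2, C5 and N7 form a ring of three atoms at the transition state. Path 1 is `C[CH2:1][C:8]#[C:2][C:5]#[N:7]>>C[CH:1]=[C:8]=[C:2]=[C:5]=[NH:7]`. Here N7-H1 forms and C1-H1 breaks, and the chain between them is redrawn as a run of double bonds in `CC=C=C=C=N`. The hydrogen and the five chain atoms form a ring of six atoms at the transition state.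

What would one expect from the drawings alone? The forecaster reasoned that the hydrogen on path 1 would have to bridge two ends of a straight chain. It reasoned that the chain would have to bend at several centres at once, and that each such bend should be expensive. The forecaster thought that the bond from carbon to hydrogen would get only slight help from the one alkynyl neighbour. For path 2 the forecaster argued that moving a group across the cyano unit should also be costly, since the triple bond to nitrogen was thought to be strongly bound. The forecaster reasoned that the bending there would be confined to one centre, and that the migrating alkyne carbon could bridge well. The forecaster expected that path 2 would have the lower barrier by a clear margin.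

A word on conventions: barriers are counted from the minimum at the reactant end of the path; unless something else is named they are given in electronic energy, in the gas phase, at ωB97M-V/def2-TZVP//B3LYP-D3(BJ)/def2-SVP. On the ranking, the blind forecast that path 2 would have the lower barrier holds: the barrier in electronic energy above the minimum at the reactant end of the path at ωB97M-V/def2-TZVP//B3LYP-D3(BJ)/def2-SVP in the gas phase on path 1, 91.6 kcal/mol, is higher than that on path 2, 63.6 kcal/mol. As to the size of the difference, the blind forecast of 15.0 kcal/mol for the gap by which path 2 would lie below the other, both barriers taken in electronic energy above the minimum at the reactant end of the path at ωB97M-V/def2-TZVP//B3LYP-D3(BJ)/def2-SVP in the gas phase, came out 13.0 kcal/mol too small.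

Now the geometries. The saddle point of the cyano shift shows C2-N7 at 1.72 Å and C2-C5 at 1.49 Å at the transition state of path 2. By its position along the way, the transition state of path 2 is early. The optimised structure for the hydrogen shift has N7-H1 at 1.33 Å and C1-H1 at 1.70 Å at the transition state of path 1, and the transition state of path 1 is central.

For the charges, bond orders are Wiberg bond orders in the IAO basis and charges are IAO charges, at B3LYP-D3(BJ)/def2-SVP. In the three-atom ring the calculation finds C2 with a charge of 0.00 e at the transition state of path 2, C5 with a charge of -0.01 e and N7 with a charge of -0.11 e. The six-atom ring carries H1 with a charge of 0.24 e at the transition state of path 1, C1 with a charge of -0.26 e and N7 with a charge of -0.32 e.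

The two products can be set side by side as well: the reaction energy in electronic energy between the minima at the two ends of the path at ωB97M-V/def2-TZVP//B3LYP-D3(BJ)/def2-SVP in the gas phase on path 2, 25.9 kcal/mol, is lower than that on path 1, 29.3 kcal/mol.

At the level of the geometries themselves, the cyano shift comes to a barrier on path 2 of 67.5 kcal/mol in electronic energy above the minimum at the reactant end of the path at B3LYP-D3(BJ)/def2-SVP in the gas phase. The hydrogen shift has a barrier on path 1 of 89.5 kcal/mol in electronic energy above the minimum at the reactant end of the path at B3LYP-D3(BJ)/def2-SVP in the gas phase.

Back at the level used for the main energies, the barrier in electronic energy above the minimum at the reactant end of the path at ωB97M-V/def2-TZVP//B3LYP-D3(BJ)/def2-SVP in the gas phase of path 2 lies 28.0 kcal/mol below that of path 1. In the computed comparison, path 2 is favoured over path 1, of the paths computed.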